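Which bonds have to be made and broken in `C[O:2][C:8]#N.C/[CH:6]=[CH:4]/O>>C[O:2][CH:4](O)[CH:6](C)[C:8]#N`, and how far apart do two kinds of calculation put its barrier?

What changes in this step is this: a carbon-carbon bond forms, a carbon-oxygen bond forms, a carbon-oxygen bond breaks and a carbon-carbon double bond becomes a single bond; the class of this step holds steps that start from two molecules, taken from a public data set and computed anew, that share one pattern of such changes with it. The class takes in which changing bonds share an atom and leaves out all else in a structure; in size the members go up to 10 non-hydrogen atoms.

The bonds to make are C8-C6 and O2-C4, and the bond to break is O2-C8; in the same step C4-C6 drops to a single bond. The first molecule is methyl cyanate. Its O2 carries a methyl group and is joined by a single bond to C8, and C8 is the carbon of the cyano group, triply bonded to nitrogen. The second molecule is an enol, drawn trans across its double bond. C4 carries the hydroxyl group and one hydrogen, C6 carries a methyl group and one hydrogen, and these two carbons share the double bond. Neither molecule carries a charge. At the saddle point O2, C8, C6 and C4 form a ring of four atoms. In the product C6 bears the cyano group through C8, beside its methyl group and hydrogen, and C4 bears the methoxy group through O2, beside its hydroxyl group and hydrogen.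

Geometries from B3LYP-D3(BJ)/def2-SVP; on them electronic energies in the gas phase, barriers from the separated molecules. Between B3LYP/def2-SVP and B3LYP-D3(BJ)/def2-SVP this step's barrier moves by -5.3 kcal/mol: from 37.8 kcal/mol to 32.5 kcal/mol. Of its class 179 steps are computed alike: for them that move has a median of -6.4 kcal/mol, and eight of ten lie between -8.1 kcal/mol and -5.2 kcal/mol: this step lies inside that span. For a next step computed alike expect the barrier at B3LYP-D3(BJ)/def2-SVP within 1.7 kcal/mol of its barrier at B3LYP/def2-SVP plus the class's median: the sum lay that near in eight of ten or more of the steps counted. If nothing is added, this step's barrier at B3LYP/def2-SVP is 5.3 kcal/mol off the one at B3LYP-D3(BJ)/def2-SVP; adding the median gives 31.4 kcal/mol and leaves 1.1 kcal/mol: within the allowance. This step belongs to the 179 steps counted.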